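`O=c1o[cH:1][c:7](-c2ccccc2)[cH:4][cH:9]1.CO[C:3]#[CH:2]>>CO[C:3]1=[CH:2][C@@H:9]2C(=O)O[C@H:1]1[C:7](c1ccccc1)=[CH:4]2`

`O=c1o[cH:1][c:7](-c2ccccc2)[cH:4][cH:9]1.FC(F)(F)[C:3]#[CH:2]>>O=C1O[C@@H:1]2[C:7](c3ccccc3)=[CH:4][C@H:9]1[CH:2]=[C:3]2C(F)(F)F`

One class holds both reactions shown: taken from left to right as drawn, either one is a Diels-Alder reaction of a 2-pyrone with an alkyne.

One group changes between the two structures: the methoxy member has a methoxy group on C3 of the alkyne, and the trifluoromethyl member has a trifluoromethyl group on that carbon. On the left-hand side of each reaction stand two molecules: the same pyrone, with a phenyl group on C7 and hydrogens on C1, C4 and C9, and a terminal alkyne, whose other carbon, C2, carries a hydrogen. On the right-hand side stands one molecule, a bicyclic lactone. Two bonds form in both members, C9-C2 and C1-C3, and the drawing shows no bond broken. These two new bonds close a six-membered carbon ring through C1, C3, C2, C9, C4 and C7, and the ring oxygen and carbonyl carbon of the pyrone now bridge C1 and C9. Within the new ring, C9-C4 and C7-C1 drop to single bonds, C4-C7 rises to a double bond, and C2-C3, a triple bond on the left-hand side, is drawn as a double bond. The changed group sits on C3 on both sides, an atom whose bonds change. On the left-hand side it is on the alkyne carbon next to C2; on the right-hand side it is on a ring carbon of the C2-C3 double bond, next to C1 through the new bond C1-C3.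

Only the level changes; the reaction energies stay electronic and in the gas phase; the same structures, those optimised at B3LYP-D3(BJ)/def2-SVP, are used at both levels; reaction energies are ranked with their signs, the more negative being the lower, and not ranked at 1.0 kcal/mol or less apart; a reaction energy is, for both members, the difference between the separate, relaxed molecules of the two sides, left-hand side subtracted from right-hand side. At B3LYP-D3(BJ)/def2-SVP the reaction energy of the methoxy member is -49.0 kcal/mol and that of the trifluoromethyl member -46.6 kcal/mol; the difference comes to 2.4 kcal/mol, and the lower value belongs to the methoxy member. The methoxy member's reaction energy at B3LYP-D3(BJ)/def2-TZVP amounts to -42.5 kcal/mol, the trifluoromethyl member's to -39.5 kcal/mol; the methoxy member's reaction energy is the lower of the two, by 3.0 kcal/mol. On paper, the trifluoromethyl member's reaction forwards and the methoxy member's backwards add up to an exchange, whose energy is the trifluoromethyl member's reaction energy less the methoxy member's. Putting B3LYP-D3(BJ)/def2-TZVP in place of B3LYP-D3(BJ)/def2-SVP shifts the methoxy member's reaction energy by +6.5 kcal/mol and the trifluoromethyl member's by +7.1 kcal/mol: the difference goes from +2.4 kcal/mol to +3.0 kcal/mol, a change of 0.6 kcal/mol. For 550 counted pairs from 320 reactions of the class, signs aside, the median is 7.0 kcal/mol for a reaction energy's shift and 0.6 kcal/mol for a difference's change, and 1.0 kcal/mol bounds the change in eight pairs out of ten; ranking is possible at B3LYP-D3(BJ)/def2-SVP for 430 pairs: at B3LYP-D3(BJ)/def2-TZVP the ranking comes out the same in 391, opposite in none, too close to call in 39; this pair is one of the pairs counted for the class. Given a further pair from this class, the difference at B3LYP-D3(BJ)/def2-SVP is kept as the estimate at B3LYP-D3(BJ)/def2-TZVP, with 1.0 kcal/mol either way covering eight cases out of ten; in 391 of the 430 ranked pairs the lower member stays the same; a difference changes by 0.6 kcal/mol in the median, a reaction energy on its own shifts by 7.0 kcal/mol: at least twice as much; whether either level is right in itself, these counts do not say. In this pair the difference changes by 0.6 kcal/mol, within the rule's 1.0 kcal/mol; at B3LYP-D3(BJ)/def2-SVP as at B3LYP-D3(BJ)/def2-TZVP, the lower reaction energy belongs to the methoxy member.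

How often such an estimate holds was counted on some computed cases of the class; for further cases it may hold less often.

The reaction energies are better taken from ωB97M-V/def2-TZVP, which on the same geometries gives -51.4 kcal/mol for the methoxy member and -48.2 kcal/mol for the trifluoromethyl member.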